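Study notes on one step: `C(C)(O[C@H:9]1[C@@H]([C@H](C[C:1](C(=O)O)=[CH:6]1)CCO)NC(=O)C)C.C1(c2c(cccc2)C(=O)[N:3]1[O:2])=O>>C(C)(N[C@H]1[C:9](OC(C)C)[CH:6]=[C:1](C[C@@H]1CCO)C(O)=O)=O.C1(=O)c2c(C(=O)[N:3]1[OH:2])cccc2`

The forecaster reasoned that C9 should be an especially favourable site for losing H9. The lone pair of the isopropoxy oxygen on C9 should stabilise an adjacent radical. The spin should also spread onto C1 through the double bond to C6, and the carboxylic acid group on C1 should extend that spread. The forecaster concluded that the breaking C9-H9 bond should be considerably weaker than an ordinary secondary or tertiary carbon-hydrogen bond. The forecaster expected a moderately strong oxygen-hydrogen bond in the hydroxy imide, and it expected the step to be exothermic. The phthalimide oxyl should be electrophilic, and the alkoxy-substituted carbon should suit it in polarity and bring the barrier down further. The acrylic acid unit should work slightly against this. The forecaster reasoned that the attractions binding the two reactants would be partly lost at the transition state, and that this would offset some of the driving force. The forecaster judged the barrier by weighing these effects. With an exothermic step, the transition state should be somewhat early, with the hydrogen near the midpoint. The forecaster expected the C9-H9 bond to be stretched and the H9-O2 distance to be slightly longer than it. The forecaster was shown the drawings, the bonds that change, the method and what was asked, but no number.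

Now the calculation.

The drawing shows a hydrogen atom transfer to the phthalimide N-oxyl radical.

Both energies and geometries are those of a neural network potential, OrbMol v2. The potential aims to copy ωB97M-V/def2-TZVPD. A small network taught on like steps at the potential's target DFT level adjusted the electronic energies and left the geometries unchanged.

Barriers are counted from the complex of the two partners, as gas-phase electronic energy.

Barrier first: the computation gives a 16.5 kcal/mol barrier. The blind forecast of 10.0 kcal/mol for the barrier proved 6.5 kcal/mol too low. For the step as a whole there is an energy of reaction of -11.8 kcal/mol between the path's two minima, where the products remain together as one complex. A single arrangement and conformer of the partners was followed, and a lower one may exist.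

On to the structures. In the reactant H9 is bonded to C9, which also carries the isopropoxy oxygen, and O2 is bonded to N3 of the imide. In this step C9-H9 breaks and H9-O2 forms.

Around these two bonds come three more. In the ring, the optimised structures have C6-C9 of length 1.50 Å in the path's first minimum, C6-C9 measuring 1.46 Å at the saddle point and C6-C9 measuring 1.37 Å in the path's last minimum. The ring's double bond comes with C1-C6 of length 1.33 Å at the path's reactant end, C1-C6 measuring 1.34 Å in the transition structure and C1-C6 measuring 1.40 Å at the product end. On the imide side there is N3-O2 measuring 1.25 Å at the reactant end of the path, N3-O2 measuring 1.32 Å in the transition state and N3-O2 measuring 1.36 Å at the product end.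

Now the hydrogen itself, on the carbon side. The calculation gives C9-H9 measuring 1.10 Å at the path's reactant end and C9-H9 measuring 1.27 Å at the saddle point. The forecast of 1.25 Å for C9-H9 was 0.02 Å too short.

Last, the oxygen side. The computed structures have H9-O2 of length 0.98 Å in the path's last minimum and H9-O2 measuring 1.30 Å at the saddle. The guess of 1.29 Å for H9-O2 was 0.01 Å too short. Electronic energies hold no zero-point energy, while a hydrogen moves in this step. Not drawn is a hydrogen bond at the end, from a hydrogen on nitrogen that stays on its atom to a carbonyl oxygen (two bonds from N3).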